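Two bonds have to be made in `CC(C)[C:9]#[N+:1][O-:8].Cl[CH:4]=[CH2:5]>>CC(C)[C:9]1=[N:1][O:8][C@@H:4](Cl)[CH2:5]1`: C9-C5 forms and O8-C4 forms. I find no bond drawn as breaking outright. C9-N1 drops to a double bond. C5-C4 drops to a single bond. Now the substituents. C9 carries the isopropyl group, C4 carries the chlorine, and C5 is the methylene end of the alkene. O8 ends up on the carbon that bears the chlorine. N1 stands between C9 and O8 on the left, and it stands there in the product too. C9, N1, O8, C4 and C5 make up the five-membered ring of the product.

The step drawn here, read from left to right, is a 1,3-dipolar cycloaddition of a nitrile oxide to an alkene.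

At the saddle point the reacting atoms form a ring of five atoms. I fix the geometries now. The saddle point and the minima on both sides were optimised at B3LYP-D3(BJ)/def2-SVP, and every other level here is a single point on those geometries. Three questions stay open. How high is the barrier where the geometry was found? How far does that number differ from level to level? And what happens to the reaction energy?

The setting, unless another is named: electronic energy, B3LYP-D3(BJ)/def2-SVP, the gas phase, with a barrier measured from the separated molecules.

I start where the geometry was found. The saddle point stands at a barrier of 9.2 kcal/mol above the separated molecules, in electronic energy at B3LYP-D3(BJ)/def2-SVP in the gas phase. The two sides of the step are separated by a reaction energy that comes to -46.6 kcal/mol between the separate, relaxed molecules of the two sides, in electronic energy at B3LYP-D3(BJ)/def2-SVP in the gas phase. Those are my two reference values.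

I change the functional and keep the basis set. The calculation now has a barrier of 9.2 kcal/mol above the separated molecules, in electronic energy at PBE0-D3(BJ)/def2-SVP//B3LYP-D3(BJ)/def2-SVP in the gas phase. For the two sides I write down a reaction energy that comes to -52.9 kcal/mol between the separate, relaxed molecules of the two sides, in electronic energy at PBE0-D3(BJ)/def2-SVP//B3LYP-D3(BJ)/def2-SVP in the gas phase. Going from B3LYP-D3(BJ)/def2-SVP to PBE0-D3(BJ)/def2-SVP//B3LYP-D3(BJ)/def2-SVP, in electronic energy in the gas phase, moves the barrier, counted from the separated molecules, by 0.0 kcal/mol: the two values count as about the same.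

I stay with that functional and change the basis set. The saddle point now carries a barrier of 11.0 kcal/mol above the separated molecules, in electronic energy at PBE0-D3(BJ)/def2-TZVP//B3LYP-D3(BJ)/def2-SVP in the gas phase. The step as a whole comes with a reaction energy that comes to -50.3 kcal/mol between the separate, relaxed molecules of the two sides, in electronic energy at PBE0-D3(BJ)/def2-TZVP//B3LYP-D3(BJ)/def2-SVP in the gas phase. Going from B3LYP-D3(BJ)/def2-SVP to PBE0-D3(BJ)/def2-TZVP//B3LYP-D3(BJ)/def2-SVP, in electronic energy in the gas phase, raises the barrier, counted from the separated molecules, by 1.8 kcal/mol.

Now the third functional, with three basis sets in turn. I begin with M06-2X/6-31G(d). Here I get a barrier of 13.0 kcal/mol above the separated molecules, in electronic energy at M06-2X/6-31G(d)//B3LYP-D3(BJ)/def2-SVP in the gas phase, and the two sides stand at a reaction energy that comes to -55.8 kcal/mol between the separate, relaxed molecules of the two sides, in electronic energy at M06-2X/6-31G(d)//B3LYP-D3(BJ)/def2-SVP in the gas phase. Going from B3LYP-D3(BJ)/def2-SVP to M06-2X/6-31G(d)//B3LYP-D3(BJ)/def2-SVP, in electronic energy in the gas phase, raises the barrier, counted from the separated molecules, by 3.8 kcal/mol.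

Second basis set. The saddle point has a barrier of 14.4 kcal/mol above the separated molecules, in electronic energy at M06-2X/6-311+G(d,p)//B3LYP-D3(BJ)/def2-SVP in the gas phase. Across the step I note a reaction energy that comes to -51.6 kcal/mol between the separate, relaxed molecules of the two sides, in electronic energy at M06-2X/6-311+G(d,p)//B3LYP-D3(BJ)/def2-SVP in the gas phase. Going from B3LYP-D3(BJ)/def2-SVP to M06-2X/6-311+G(d,p)//B3LYP-D3(BJ)/def2-SVP, in electronic energy in the gas phase, raises the barrier, counted from the separated molecules, by 5.2 kcal/mol.

One basis set is left. I read off a barrier of 16.5 kcal/mol above the separated molecules, in electronic energy at M06-2X/def2-TZVP//B3LYP-D3(BJ)/def2-SVP in the gas phase. The step then has a reaction energy that comes to -48.5 kcal/mol between the separate, relaxed molecules of the two sides, in electronic energy at M06-2X/def2-TZVP//B3LYP-D3(BJ)/def2-SVP in the gas phase. Going from B3LYP-D3(BJ)/def2-SVP to M06-2X/def2-TZVP//B3LYP-D3(BJ)/def2-SVP, in electronic energy in the gas phase, raises the barrier, counted from the separated molecules, by 7.3 kcal/mol.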